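`O=[C:9]=[CH:4]F.FC(F)(F)c1cccc([CH:1]=[O:7])c1`

C4-C1 forms, C9-O7 forms, C4-C9 drops to a single bond, and C1-O7 drops to a single bond. Nothing comes apart as drawn: every atom of both molecules ends up in the one product. The whole change, with labels on the reacting atoms: `O=[C:9]=[CH:4]F.FC(F)(F)c1cccc([CH:1]=[O:7])c1>>O=[C:9]1[C@H:4](F)[C@H:1](c2cccc(C(F)(F)F)c2)[O:7]1`.

The molecule holding C9 and C4 is fluoroketene, `O=[C:9]=[CH:4]F`. Its terminal oxygen is doubly bonded to C9, and C9 is doubly bonded to C4. C4 carries one fluorine and one hydrogen. C9 carries no substituent at all, just those two neighbours.

The other molecule is an aromatic aldehyde, `FC(F)(F)c1cccc([CH:1]=[O:7])c1`. C1 is the formyl carbon: it holds one hydrogen, a double bond to O7, and a bond to the benzene ring. The ring's one substituent is a trifluoromethyl group, meta to the formyl group, with a single ring carbon between the two carbons that bear them. Neither the fluorines of that group nor the ring itself is among the reacting atoms.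

The product, `O=[C:9]1[O:7][C@@H:1](c2cccc(C(F)(F)F)c2)[C@H:4]1F`, is a lactone with a four-membered ring. Going round that ring from the carbonyl carbon: C9, C4, C1, O7, and back to C9. Counting neighbours as drawn, C9 goes from two to three, C4 and C1 each go from three to four, and O7 goes from one to two. The terminal oxygen of fluoroketene stays on C9 as the lactone carbonyl oxygen, outside the ring. O7 is now the ring oxygen, between C1 and C9. The fluorine stays on C4 with its hydrogen, right beside the carbonyl carbon. The aryl ring, its trifluoromethyl group still meta, stays on C1 with its hydrogen, right beside the ring oxygen. The fluorine and the aryl ring therefore stand on neighbouring ring carbons, and C4 and C1 are both stereocentres, each drawn with a defined configuration.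

40 reactions that we have computed ourselves make up a card of this reaction's class: each, as drawn, a [2+2] cycloaddition of a ketene with a carbonyl compound to a beta-lactone, each with a path that joins its two ends; all of them pair a monosubstituted ketene with an aromatic aldehyde. Energies are electronic energies at ωB97M-V/def2-TZVP//B3LYP-D3(BJ)/def2-SVP in the gas phase; a barrier counts from the separated molecules. Eight of ten barriers of the card lie between 12.4 kcal/mol and 24.0 kcal/mol; the median is 19.0 kcal/mol. With each member left out in turn, the median of the others misses its barrier by 3.7 kcal/mol on the mean and comes within two kcal/mol for 30% of them. Made without this reaction, the estimate is 19.1 kcal/mol. Computed for this reaction itself, the barrier is 13.0 kcal/mol. That lies inside the span of the card's middle eight tenths. The estimate is 6.1 kcal/mol too high; this miss is larger than the card's mean error, 3.7 kcal/mol. At the saddle point, for C4-C1 the card's middle eight tenths run from 2.45 Å to 2.60 Å, the card's estimate is 2.55 Å, the calculated length 2.47 Å; for C9-O7 the card's middle eight tenths run from 1.62 Å to 1.78 Å, the card's estimate is 1.70 Å, the calculated length 1.78 Å. As judged by how far its bonds have changed, the saddle point is early.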